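How far along its path does the saddle point of this step lie, and does this step go with the others of its kind?

Let us begin at the reactant end of the path, where every bond is still as drawn, and read the whole step off its structures. The reaction as drawn is `CC(C)O[CH2:2][C:8](=O)[N:3]=[N+:4]=[N-:1]>>CC(C)O[CH2:2][N:3]=[C:8]=O.[N:4]#[N:1]`. The step drawn here, read from left to right, is a Curtius rearrangement.

The molecule at the reactant end is an acyl azide, `CC(C)O[CH2:2][C:8](=O)[N:3]=[N+:4]=[N-:1]`. Walk along it from the left. An isopropyl group sits on an ether oxygen, that oxygen sits on the methylene carbon C2, and C2 is bonded to the carbonyl carbon C8. Besides C2, the carbon C8 carries its doubly bonded oxygen and the azide nitrogen N3. The azide chain runs on from N3 through N4 to the end atom N1, with a formal positive charge on N4 and a formal negative charge on N1.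

The groups at the reacting atoms are few. C2 bears two hydrogens and the isopropoxy oxygen, and it keeps all three in the product. C8 keeps its oxygen. In the reactant, N3 is bonded to C8 and N4 alone.

Now look at the other end of the path, where there are two molecules: the isocyanate `CC(C)O[CH2:2][N:3]=[C:8]=O` and dinitrogen `N#N`. In the isocyanate, C2 is bonded to N3, and N3 is bonded to C8, which still has its oxygen. So the methylene carbon has moved, with its ether group, from C8 to N3.

Bond by bond, C2-N3 forms and C2-C8 breaks. N3-N4 breaks as well, and N4 and N1 leave as a molecule of their own. C8-N3 rises to a double bond, and N4-N1 rises to a triple bond. The formal charges on N4 and N1 are gone from the products as drawn. N3 ends with two neighbours, C2 and C8, and C8 ends with two, N3 and its oxygen.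

The path joins these two ends over one saddle point. The three bonds that form or break, C2-N3, C2-C8 and N3-N4, are the ones to watch along it.

Counted from the minimum at the reactant end of the path, the energies are electronic, at B3LYP-D3(BJ)/def2-SVP in the gas phase; how far a bond has come is measured by the share made of its change in Wiberg bond order from end to end of the path. The step has a barrier of 34.8 kcal/mol and a reaction energy of -51.0 kcal/mol. The saddle point has C2-N3 at 2.25 Å (bond order 0.12), C2-C8 at 1.63 Å (bond order 0.74) and N3-N4 at 1.74 Å (bond order 0.54). At the saddle point the three forming and breaking bonds have come 32% of their way on the mean; its class, 165 steps computed alike, has a median of 35%, with eight of ten from 33% to 36%: this step lies at the lower edge of that span, within a point of its end. Halved at the median of their reaction energies, -47.7 kcal/mol, these steps show a median of 35% at the saddle points of the more downhill half and of 35% in the other half: within a point of each other: in this class the two halves do not part; this step is of the more downhill half. Its class beside two others computed alike, in the order of their median reaction energies; each gives that median and the median of how far the bonds have come at the saddle points: this step's class, 165 steps: -47.7 kcal/mol, 35%; a transfer of two hydrogens from an amine borane to a carbonyl group, 97 steps: -15.3 kcal/mol, 38%; a [2+2] cycloreversion of a cyclobutanone to a ketene and an alkene, 32 steps: +22.7 kcal/mol, 52%. Within 2 points of the median of this step's class: there lie eight of ten or more of its steps, and so much a next step of the class has to allow for. With the geometries unchanged, a better level, ωB97M-V/def2-TZVP, gives this step a barrier of 28.4 kcal/mol and a reaction energy of -59.2 kcal/mol. At ωB97M-V/def2-TZVP the median reaction energy for this step's class would be about -56 kcal/mol in place of -47.7 kcal/mol.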